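`C[S:7][O:6][CH2:1][C:3]#[C:5]CC#N`

Reading the drawing from the left, a methyl group sits on sulfur S7 and a cyanomethyl group sits on alkyne carbon C5: `C[S:7][O:6][CH2:1][C:3]#[C:5]CC#N>>C[S@@:7](=[O:6])[C:5](CC#N)=[C:3]=[CH2:1]`. As drawn, from left to right, this step is a [2,3]-sigmatropic rearrangement of a propargylic sulfenate to an allenyl sulfoxide.

The starting material, `C[S:7][O:6][CH2:1][C:3]#[C:5]CC#N`, is an open chain. Its sulfur S7 carries the methyl group and is joined by a single bond to oxygen O6. O6 is joined to C1, a methylene carbon with two hydrogens, and C1 is joined to C3, one end of the carbon-carbon triple bond. C3 bears no hydrogen and has only C1 and C5 as neighbours. C5, the other end of that triple bond, carries the cyanomethyl group: a methylene carbon, then the cyano group. The cyano group stands one carbon away from C5, and none of its bonds is among those that change.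

Which bonds change? C5-S7 forms, joining the sulfur to the alkyne carbon that carries the cyanomethyl group. C1-O6 breaks, parting the oxygen from the methylene carbon. C3-C1 rises to a double bond, O6-S7 rises to a double bond, and C5-C3 drops to a double bond. At the saddle point the reacting atoms C1, C3, C5, O6 and S7 form a ring of five atoms.

New in the product, `[CH2:1]=[C:3]=[C:5](CC#N)[S@@:7](C)=[O:6]`, are a sulfoxide and an allene. S7 now bears the doubly bonded oxygen, the methyl group and C5, and it is drawn with a defined configuration. The allene runs from C5, which bears the sulfur and the cyanomethyl group, through C3 to C1, now a terminal methylene.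

B3LYP-D3(BJ)/def2-SVP, gas phase, for energies, geometries and harmonic frequencies alike; in this class one molecule passes through the saddle point, and both barriers count from the reactant at its lowest located minimum. The energy that vibrations keep at absolute zero, the zero-point energy, differs between starting point and saddle point: that difference is added. This reaction's barrier: 18.7 kcal/mol in electronic energy, 17.4 kcal/mol with zero-point energy; the correction is -1.3 kcal/mol. Four in five of 66 counted reactions of the class show a correction from -1.8 kcal/mol to -1.3 kcal/mol, median -1.5 kcal/mol. Among these reactions a correction of -1.5 kcal/mol brought the electronic barrier to the one with zero-point energy, within a margin of 0.3 kcal/mol, in at least four cases in five. Here: 18.7 kcal/mol less 1.5 kcal/mol leaves 17.2 kcal/mol, against 17.4 kcal/mol computed: 0.2 kcal/mol apart, inside the margin.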